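The bonds to be made and broken are read from the labelled reaction `COC[N:5]=[N+:6]=[N-:9].CCC[C:2](C)=[CH2:1]>>CCC[C@:2]1(C)[N:9]=[N:6][N:5](COC)[CH2:1]1`. As drawn, from left to right, this step is a 1,3-dipolar cycloaddition of an azide to an alkene. Two bonds form, N5-C1 and N9-C2, and no bond breaks in the drawing. C1-C2, the double bond of the alkene, drops to a single bond, and N5-N6 drops to a single bond. The azide is a chain of three nitrogen atoms, N5, N6 and N9, with a formal positive charge on N6 and a formal negative charge on N9. N5, at the end of the chain opposite N9, carries a methoxymethyl group, whose methylene carbon links N5 to the ether oxygen. In the alkene, C1 is a terminal methylene end with two hydrogens, and C2 bears a methyl group, a propyl group and no hydrogen. The product is a five-membered ring, with C1, C2, N9, N6 and N5 in sequence, and it is drawn with no formal charges. C2 is a stereocentre in this ring, drawn with one defined configuration. Every barrier is taken from the separated molecules; nothing was optimised in a solvent model: the gas-phase geometries are kept, and the energy in such a model is computed on them as they are; every barrier here is an electronic energy at B3LYP-D3(BJ)/def2-SVP. In the gas phase this step's barrier is 15.1 kcal/mol; in a conductor-like polarizable continuum model of toluene it is 15.7 kcal/mol, and the shift is +0.6 kcal/mol. With 759 steps of this class counted, the median of the shifts is +0.9 kcal/mol, and +0.4 kcal/mol to +1.6 kcal/mol is the span of eight in ten; this step is one of the counted; it lies within that span. Should a further step of the class come up, add 0.9 kcal/mol to the value in the gas phase, and the result estimates that step's barrier in the conductor-like model of toluene, plus or minus 0.7 kcal/mol, the span's greatest distance from the median; that margin is on the change of medium alone; more than half of the median shift is margin here (0.7 kcal/mol of 0.9 kcal/mol): the direction carries to a further step, the size much less so. Worked through for this step, 15.1 kcal/mol plus 0.9 kcal/mol equals 16.0 kcal/mol; the barrier computed in the conductor-like model of toluene is 15.7 kcal/mol, and that leaves 0.3 kcal/mol, inside the margin; had nothing been added, 0.6 kcal/mol would lie between the two.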